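`C/[N+:9]([CH2-:8])=[CH:3]/C#N.CC(=O)O[CH:7]=[CH2:4]`

The bonds to be made are C3-C4 and C8-C7, and the atoms at their ends carry labels in the reaction as drawn: `C/[N+:9]([CH2-:8])=[CH:3]/C#N.CC(=O)O[CH:7]=[CH2:4]>>CC(=O)O[C@H:7]1[CH2:8][N:9](C)[C@H:3](C#N)[CH2:4]1`. The step drawn here, read from left to right, is a 1,3-dipolar cycloaddition of an azomethine ylide to an alkene.

Start with the ylide, `[CH2-:8]/[N+:9](C)=[CH:3]\C#N`. Its centre is N9, which carries the formal positive charge and a methyl group. N9 has a double bond to C3 and a single bond to C8. C8 is a methylene end with the formal negative charge. C3 has one hydrogen, and the cyano group sits directly on it. So both carbons that react in this partner are attached to N9: one has hydrogens alone besides, the other has a hydrogen and the cyano group.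

The alkene is vinyl acetate, `[CH2:4]=[CH:7]OC(C)=O`. Its double bond runs between C4 and C7. C4 is the terminal methylene, with hydrogens alone on it. C7 has one hydrogen and the oxygen of the acetoxy group, so the ester oxygen sits directly on a reacting atom.

Now pair the ends. C3-C4 forms: the carbon with the cyano group joins the terminal methylene of the alkene. C8-C7 forms: the methylene end of the ylide joins the carbon with the acetoxy group. C4-C7 drops to a single bond, and so does N9-C3. No bond breaks outright in the drawing, and the product, `CC(=O)O[C@@H]1C[C@@H](C#N)N(C)C1`, carries neither formal charge.

Walk round the new ring: N9, C3, C4, C7, C8 and back to N9, five atoms, a pyrrolidine. N9 keeps its methyl group and is now a neutral ring amine. C3 keeps the cyano group and C7 keeps the acetoxy group, with C4 between them as a ring methylene. C8 is the other ring methylene, between C7 and N9. C3 and C7 each keep one hydrogen, and both are stereocentres as drawn. The transition state of this step has the endo shape in the calculation.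

At B3LYP-D3(BJ)/def2-SVP in the gas phase: electronic energies, counted from the complex of the two partners; a bond's progress is the share made of its change in Wiberg bond order between the path's two ends. 7.1 kcal/mol is the barrier, -49.0 kcal/mol the reaction energy. At the saddle point C3-C4 measures 2.48 Å (bond order 0.26) and C8-C7 measures 2.26 Å (bond order 0.33). On the mean the two forming bonds have come 29% of their way at the saddle point; the 258 steps of its class computed alike show a median of 27%, eight of ten between 20% and 30%: this step lies at the upper edge of that span, within a point of its end. Cut in two at their median reaction energy, -43.0 kcal/mol, these steps stand so: the more downhill half has its saddle points at a median of 26%, the other half at 27%: within a point of each other: in this class the two halves do not part; this step is of the more downhill half. Its class beside two others computed alike, in the order of their median reaction energies; each gives that median and the median of how far the bonds have come at the saddle points: this step's class, 258 steps: -43.0 kcal/mol, 27%; a hetero-Diels-Alder reaction of a heterodiene with an alkene, 165 steps: -29.0 kcal/mol, 35%; a loss of carbon monoxide from a furan-2,3-dione to an alpha-oxoketene, 158 steps: +18.8 kcal/mol, 69%. In this step's class the bonds have come within 7 points of the class's median in eight of ten or more of the steps: so much to allow for on a next step of the class. For steps of this kind the more reliable ωB97M-V/def2-TZVP puts the reaction energy about 9 kcal/mol lower than B3LYP-D3(BJ)/def2-SVP does, which would make it about -58 kcal/mol for this step. At ωB97M-V/def2-TZVP the median reaction energy for this step's class would be about -52 kcal/mol in place of -43.0 kcal/mol.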